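Which bonds have to be made and broken between the labelled atoms in `C[C:8](=[O:9])[C:1](c1ccncc1)=[C:4]=[O:3].C1C[C:2](=[O:10])C1>>C[C:8]1=[C:1](c2ccncc2)[C:4](=[O:3])[O:10][C:2]2(CCC2)[O:9]1`, and how does the barrier of this step depend on the level of calculation?

As drawn, from left to right, this step is a [4+2] cycloaddition of an alpha-oxoketene with a carbonyl compound to a 1,3-dioxin-4-one.

Two bonds have to be made, O9-C2 and C4-O10, and none breaks as drawn; the other changes are changes of bond order. O9-C8 drops to a single bond, C1-C4 drops to a single bond, C2-O10 drops to a single bond, and C8-C1 rises to a double bond.

The alpha-oxoketene `C[C:8](=[O:9])[C:1](=[C:4]=[O:3])c1ccncc1` holds four of the reacting atoms in one chain: O9, C8, C1 and C4. C8 is the carbonyl carbon of an acetyl group and bears a methyl group and O9. C1 bears a pyridine ring, attached through the ring carbon opposite the nitrogen, and links C8 to C4. C4 is the ketene carbon, with a double bond to C1 and a double bond to O3, and it carries no further group.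

The carbonyl compound `[O:10]=[C:2]1CCC1` is cyclobutanone. It brings the two remaining reacting atoms, C2 and O10. C2 is the carbonyl carbon, a member of the four-membered ring, with a ring methylene group on either side, and O10 is its oxygen.

What is new in `C[C:8]1=[C:1](c2ccncc2)[C:4](=[O:3])[O:10][C:2]2(CCC2)[O:9]1` is a six-membered ring of two oxygens and four carbons. C2 now bears O9 and O10 and is the spiro atom shared with the four-membered ring. C4 bears O3 as its carbonyl oxygen, O10 and C1. C8 carries the methyl group and C1 the pyridine ring, at the two ends of the ring's double bond.

Gas phase, electronic energies, barriers from the complex of the two partners; the geometries come from B3LYP-D3(BJ)/def2-SVP. From the separated molecules this step's barrier at B3LYP-D3(BJ)/def2-SVP reads 0.4 kcal/mol; they first bind to a complex 10.4 kcal/mol below them, and from that complex the barriers here are counted. The depth of the complex is no sharp number here: in a double-zeta basis close partners borrow each other's basis functions, and that lowers both the complex and the transition state by a few kcal/mol against the separated molecules. 10.8 kcal/mol at B3LYP-D3(BJ)/def2-SVP, 12.3 kcal/mol at ωB97M-V/def2-TZVP: this step's barrier moves by +1.5 kcal/mol between the two. Its class, 248 steps computed alike, has a median of +3.2 kcal/mol for that change, with eight of ten from +2.1 kcal/mol to +3.8 kcal/mol: this step lies under the lower end of that span. Add the class's median to a barrier at B3LYP-D3(BJ)/def2-SVP: in eight of ten or more of these steps the sum lay within 1.1 kcal/mol of the barrier at ωB97M-V/def2-TZVP; on a next step of the class allow for as much. On this step itself 10.8 kcal/mol with the median added gives 14.0 kcal/mol, 1.7 kcal/mol from the 12.3 kcal/mol at ωB97M-V/def2-TZVP: outside that allowance; taken as it is, the barrier at B3LYP-D3(BJ)/def2-SVP misses that at ωB97M-V/def2-TZVP by 1.5 kcal/mol; this step is one of the 248 steps counted.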